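`CC[C:6](C)=[N+:3]=[N-:7].CO[CH:1]=[CH2:9]`

Looking at the two structures on the board, the forecaster thought at once of a cycloaddition that would close in a single event. Let us retell how it went from there before we bring in any computed quantity.

The forecaster reasoned that the two reactants would be poorly paired electronically. It thought that the diazo compound, carrying two alkyl groups on its carbon, should want an electron-poor alkene. It reasoned that the methoxy group would make the alkene electron-rich as well. To the forecaster, there should therefore be no strong pull between the two to help the climb, and it expected the carbon that becomes quaternary to make the approach harder. Against that, the forecaster argued that additions of this family should be easy by nature, and it expected the methylene end of the alkene to be open to attack. From these two sides it guessed a middling climb.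

On geometry, the forecaster expected the saddle point to come while both new bonds would still be long. It reasoned that the reactants should be only mildly distorted there and that the pi systems would be largely intact. It expected the methoxy group to support positive character at C1, and it guessed the nitrogen contact to be the longer of the two. It also thought that the two alkyl groups at C6 should keep the carbon contact from becoming short.

Now we read the drawing itself, and then we walk through the calculation. To fix the names, partner A is `CC[C:6](C)=[N+:3]=[N-:7]`, which bears N3, C6 and N7, and partner B is `[CH2:9]=[CH:1]OC`, which bears C1 and C9. The whole change is `CC[C:6](C)=[N+:3]=[N-:7].CO[CH:1]=[CH2:9]>>CC[C@:6]1(C)[N:3]=[N:7][C@@H:1](OC)[CH2:9]1`. Two bonds form: C6-C9 closes between the diazo carbon and the methylene carbon, and N7-C1 closes between the terminal nitrogen and the carbon that bears the methoxy group. The product `CC[C@@:6]1(C)[CH2:9][C@H:1](OC)[N:7]=[N:3]1` is a ring of five atoms as drawn. C9-C1 drops to a single bond, and so does C6-N3.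

We start with the geometry of the saddle point, and with the carbon contact. The optimised structure has a C6-C9 distance of 2.20 Å at the transition state. The forecast of 2.30 Å for C6-C9 came out 0.10 Å too long, which counts as a hit. At the nitrogen end we find an N7-C1 distance of 2.38 Å. For this second contact, the forecast of 2.50 Å for N7-C1 came out 0.12 Å too long, which counts as a hit.

Next we ask how the motion over the top looks. The saddle point carries a single imaginary frequency of 453i cm-1, and along the path the bonds change in one stage.

How high is the climb? A word on conventions: energies are given in electronic energy with zero-point energy at ωB97M-V/def2-TZVP//B3LYP-D3(BJ)/def2-SVP in the gas phase, unless something else is named, and a barrier is counted from the separated molecules. With geometry and energy from the same method, we get an 11.9 kcal/mol barrier in electronic energy above the separated molecules at B3LYP-D3(BJ)/def2-SVP in the gas phase. Splitting that number between the partners, the electronic distortion energy of partner A at B3LYP-D3(BJ)/def2-SVP in the gas phase, 18.7 kcal/mol, is larger than that of partner B, 8.6 kcal/mol. Set against these costs is an electronic interaction energy of -15.3 kcal/mol between the two distorted partners at the transition state at B3LYP-D3(BJ)/def2-SVP in the gas phase. The refined energy yields a 16.4 kcal/mol barrier in electronic energy with zero-point energy above the separated molecules at ωB97M-V/def2-TZVP//B3LYP-D3(BJ)/def2-SVP in the gas phase. The blind forecast of 17.0 kcal/mol for the barrier in electronic energy with zero-point energy above the separated molecules at ωB97M-V/def2-TZVP//B3LYP-D3(BJ)/def2-SVP in the gas phase came out 0.6 kcal/mol too high, which counts as a hit.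

What remains is how far the bonding has come at the top. For that we need one more convention: the charges are IAO charges and the bond orders are of Wiberg's kind, in the IAO basis, at B3LYP-D3(BJ)/def2-SVP. In the calculation C6-C9 has covered 35% of the way to its product bond order at the transition state, and N7-C1 has covered 28% of the way to its product bond order. The alkene bond still shows a bond order of 1.55 for C9-C1. As a single figure, on average the two forming bonds stand at 32% of their change in bond order. Regarding the position along the path, the blind forecast that the transition state would be early holds: the transition state is early.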